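`CN1CCN(c2oc3ccc(Cl)cc3c(=O)c2[CH:6]=[O:3])CC1.[MnH:4]<-1<-2(<-[C-]#[O+])(<-[C-]#[O+])<-[NH:1](CC[P:8]1(C(C)C)C(C)C)CC[P:7]2(C(C)C)C(C)C`

You asked where the aldehyde on this chromone picks up its hydrogen, and the short answer is at its carbon, C6. The organic partner is a chromone core with a chlorine on its benzene ring. A methylpiperazine is attached through nitrogen to the carbon beside the ring oxygen, and the aldehyde, made of C6 and O3, sits on the next ring carbon, between that carbon and the ring ketone. Its partner is a manganese pincer hydride, and here are the chromone aldehyde and the hydride in the step: `CN1CCN(c2oc3ccc(Cl)cc3c(=O)c2[CH:6]=[O:3])CC1.[MnH:4]<-1<-2(<-[C-]#[O+])(<-[C-]#[O+])<-[NH:1](CC[P:8]1(C(C)C)C(C)C)CC[P:7]2(C(C)C)C(C)C>>CN1CCN(c2oc3ccc(Cl)cc3c(=O)c2[CH2:6][O-:3])CC1.[Mn+:4]<-1<-2(<-[C-]#[O+])(<-[C-]#[O+])<-[P:7](CC[NH:1]1CC[P:8]2(C(C)C)C(C)C)(C(C)C)C(C)C`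

As drawn, the step is a hydride transfer from manganese to a carbonyl carbon, which gives an ion pair. As drawn, C6-H4 forms while Mn4-H4 breaks. The source of structures and energies is OrbMol v2 (a neural network potential). In the drawing an arrow marks a bond for which the ligand gives both electrons.

Let us read the metal next. H4 sits on Mn4, and H1 sits on N1 of the pincer. In the starting complex Mn4 carries two carbon monoxide ligands and an amine pincer with two diisopropylphosphino arms. All three points were computed with paired spins, as a singlet. N1, P7 and P8 hold to Mn4 in both drawings. The end drawing puts a negative charge on O3 and a positive charge on Mn4, and C6 there carries two hydrogens. The chromone core, the chlorine and the methylpiperazine stay as they are.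

The drawing leaves some things open. Do the two molecules sit apart before H4 moves? How far along is H4 at the top of the climb? Where do H4 and H1 finish?

Now take the shape at each point in order. At the start the two drawn molecules form a single complex. Bond lengths at the start and the end are left out, as too few were checked.

Next comes the top of the climb. C6-H4 is 1.63 Å at the saddle point, and Mn4-H4 measures 1.69 Å at the saddle point. At the saddle point the angle Mn4-H4-C6 comes to 139°. O3-C6 comes to 1.24 Å at the transition state. O3···H1 reads 1.95 Å in the transition structure, and at the transition state N1-H1 reads 1.03 Å. At the saddle point Mn4-N1 stands at 2.14 Å, and at the transition state Mn4-P7 measures 2.27 Å.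

Then comes the last stop. At the end H1 is still on N1 and holds O3, and the two ions lie together as a pair. At the end H4 still bridges to Mn4, a contact that is not drawn.

Now for the energies. OrbMol v2 imitates ωB97M-V/def2-TZVPD; a small network trained at that level on like steps corrected the electronic energies. Zero-point energy is missing from the electronic energies, and a hydrogen moves in this step. Barriers count from the starting minimum, in gas-phase electronic energy. The step has to clear an 8.9 kcal/mol barrier. The barrier is counted from a single arrangement and conformer of the partners, and a lower one is not ruled out. The end lies 2.9 kcal/mol above the start, with an activation barrier of 6.0 kcal/mol for the way back. Just this step of the cycle was calculated.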